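`C[C:3]1=[C:4](c2ccoc2)[CH2:5][S:6](=O)(=O)[CH2:7]1`

The bonds that have to be broken are C5-S6 and C7-S6, both at S6, in `C[C:3]1=[C:4](c2ccoc2)[CH2:5][S:6](=O)(=O)[CH2:7]1>>C[C:3]([C:4](c1ccoc1)=[CH2:5])=[CH2:7].O=[S:6]=O`.

The step drawn here, read from left to right, is a cheletropic loss of sulfur dioxide from a 3-sulfolene to a diene.

What is the starting molecule? It is `C[C:3]1=[C:4](c2ccoc2)[CH2:5][S:6](=O)(=O)[CH2:7]1`, a five-membered ring of C3, C4, C5, S6 and C7, with a double bond between C3 and C4. S6 carries two oxygens, each drawn with a double bond, and it is bonded to C5 and C7.

What sits on the ring carbons? C3 bears a methyl group. C4 bears a furan ring, bound through a carbon one atom removed from the furan oxygen. C5 and C7 each carry two hydrogens.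

What becomes of the four ring carbons? The drawing pairs no atoms that were unbonded in the ring. C5-C4 rises to a double bond, C3-C7 rises to a double bond, and C4-C3 drops to a single bond. The open chain C5, C4, C3, C7 is the diene `[CH2:7]=[C:3](C)[C:4](=[CH2:5])c1ccoc1`, with methylene ends at C5 and C7.

What leaves the ring? S6 departs with its two oxygens as `O=S=O`.

A barrier is counted from the reactant at its lowest located minimum; barriers are told in electronic energy, at B3LYP-D3(BJ)/def2-SVP; a solvent model enters by single points alone, on the geometries optimised in the gas phase.

For this step a barrier of 21.8 kcal/mol in the gas phase stands beside one of 22.5 kcal/mol in a conductor-like polarizable continuum model of toluene, a shift of +0.7 kcal/mol with the change of medium.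

In the class as counted, 494 steps, the barrier shifts by a median of +0.7 kcal/mol, in eight of ten steps by +0.1 kcal/mol to +1.2 kcal/mol; this step belongs to those counted and lies within that span.

Should a further step of the class come up, add 0.7 kcal/mol to the value in the gas phase, and the result estimates that step's barrier in the conductor-like model of toluene, in most cases within 0.6 kcal/mol (so far does the span reach from its median); what the margin covers is the shift's spread among the counted steps, not a model's error; the margin of this class is larger than half of its median shift (0.6 kcal/mol against 0.7 kcal/mol): in eight of ten counted steps the barrier shifts the same way, by +0.1 kcal/mol at one end and +1.2 kcal/mol at the other.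

Put to this step, the rule gives 21.8 kcal/mol plus 0.7 kcal/mol, or 22.5 kcal/mol: to the tenth the barrier computed in the conductor-like model of toluene; the barrier in the gas phase, left as it is, lies 0.7 kcal/mol from the value computed in the conductor-like model of toluene.

How often such an estimate holds was counted on some computed cases of the class; for further cases it may hold less often.

On the same geometries the more reliable ωB97M-V/def2-TZVP gives this step a gas-phase barrier of 36.1 kcal/mol.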